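The chromone with its methoxy group and the pyrimidine ring stay the same on both sides of this step, with the piperazine between them: `c1c2c(c[c:1](oc2ccc1OC)[N:6]1[CH2:3][CH2:5][N:7]([CH2:2][CH2:4]1)c1ncccn1)=O`. No bond forms or breaks: this is a piperazine ring passing out of its chair. The ring runs N6-C3-C5-N7-C2-C4 and closes back on N6. N6 carries the chromone through C1, which sits beside the ring oxygen and one carbon away from the ketone, while N7 carries the pyrimidine through the carbon between its ring nitrogens. Behind both geometries and energies stands a neural network potential, OrbMol v2. Here is what I wanted to settle from the drawing. Which shapes does the ring take at the two ends of the step? How puckered is it at each point? Does N6 stay pyramidal or flatten as the ring moves? Does the chromone stay still on its bond to N6? What does the passage cost? A chair stands at the start and a twist-boat at the end. At the transition state the total pucker of the ring comes to 0.63 Å; it is 0.55 Å in the chair and 0.71 Å in the twist-boat. The sum of the three bond angles at N6 moves from about 350° through 358° at the saddle point to about 360°. A turn about C1-N6 comes with the motion. The potential was trained to match ωB97M-V in def2-TZVPD. Now for the energies along this path. Barriers count from the starting minimum, as gas-phase electronic energy. The ring passes over a saddle point 5.9 kcal/mol above the start. The path was traced from one initial conformer. Counted from the start, the final form is 2.0 kcal/mol higher. The twist-boat then sits behind a return barrier of 3.9 kcal/mol. The step stops short of the other chair, which was not calculated.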